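How much does the step below cost, and where along its path does the transition state lie? Neither answer can be read from a drawing, yet the drawing is the place to begin: `C[C@@H:4]1[C:2](=O)[CH:7]=[C:6]1C1CC1>>C/[CH:4]=[C:6](\C1CC1)[CH:7]=[C:2]=O`. The step drawn here, read from left to right, is an electrocyclic ring opening of a cyclobutenone to a vinylketene.

What does the drawing settle? The reactant holds a four-membered ring. Its atoms are C2, which carries the carbonyl oxygen, C7, which carries a hydrogen, C6, which carries the cyclopropyl group, and C4, which carries the methyl group and a hydrogen. Comparing the two sides, one bond breaks: C2-C4, the ring bond between the carbonyl carbon and the methyl-bearing carbon. In the same step C2-C7 rises to a double bond, C6-C4 rises to a double bond and C7-C6 drops to a single bond. The methyl group sits directly on the breaking bond, at C4, and the cyclopropyl group sits next to it, on C6.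

That leaves the open questions. How long is the breaking bond at the transition state? The reactant has C2-C4 measuring 1.57 Å at the reactant end of the path, and the optimised structure of the saddle has C2-C4 measuring 2.09 Å at the transition state. A length alone does not say how far the bond has come, so a measure of bonding is needed. Here, by bond order is meant the Wiberg bond order in the IAO basis, by charge the IAO charge, at B3LYP-D3(BJ)/def2-SVP. C2-C4 stands at 55% of its change in bond order at the transition state. The same structure has C2-C4 with a bond order of 0.43.

What of the ring bonds around it? The calculation has C2-C7 with a bond order of 1.36, C6-C4 with a bond order of 1.30 and C7-C6 with a bond order of 1.35.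

Does either end of the breaking bond take up charge on the way? C2 carries a charge of 0.37 e on C2 at the reactant end of the path and a charge of 0.39 e on C2 at the transition state. C4 carries a charge of -0.15 e on C4 at the reactant end of the path and a charge of -0.21 e on C4 at the transition state.

Where between reactant and product does this structure stand? This is a central transition state. Is there any intermediate stage to reckon with? In the calculation, along the path the bonds change in one stage.

Now the cost, which needs a stated convention. Here it is: the setting, unless another is named: electronic energy, ωB97M-V/def2-TZVP//B3LYP-D3(BJ)/def2-SVP, the gas phase; a barrier is measured from the minimum at the reactant end of the path. The climb comes out as a barrier of 27.4 kcal/mol at ωB97M-V/def2-TZVP//B3LYP-D3(BJ)/def2-SVP in the gas phase, in electronic energy, above the minimum at the reactant end of the path.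

And where does the step end? The open-chain product stands at a reaction energy of 3.4 kcal/mol at ωB97M-V/def2-TZVP//B3LYP-D3(BJ)/def2-SVP in the gas phase, in electronic energy, between the minima at the two ends of the path.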